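`CC(=O)OC[C:6]1=[CH:3][C@H:1](C)[S:9](=O)(=O)[CH2:7]1>>CC(=O)OC[C:6](/[CH:3]=[CH:1]/C)=[CH2:7].O=[S:9]=O`

`C[C@@H:1]1[CH:3]=[C:6](Oc2ccccc2)[CH2:7][S:9]1(=O)=O>>C/[CH:1]=[CH:3]/[C:6](Oc1ccccc1)=[CH2:7].O=[S:9]=O`

The two reactions drawn here belong to one class: read from left to right, each is a cheletropic loss of sulfur dioxide from a 3-sulfolene to a diene.

What stays the same in both reactions is the ring and everything that happens to it. Both molecules are five-membered rings of four carbons and one sulfur, and the sulfur carries two oxygens. In the acetoxymethyl member and the phenoxy member alike, S9 is bonded to C1 and to C7, C1 bears a methyl group and is bonded to C3, C3 is joined to C6 by a double bond, and C6 is bonded to C7. Two bonds break, C1-S9 and C7-S9. The sulfur leaves with its two oxygens as sulfur dioxide. In the remaining four-carbon chain, C1-C3 rises to a double bond, C6-C7 rises to a double bond, and C3-C6 drops to a single bond. That chain is the diene product, with C7 as a methylene end, C1 carrying the methyl group, and the C1-C3 double bond drawn trans. The one group that is changed sits on C6. In the acetoxymethyl member, C6 bears a methylene carbon whose oxygen carries an acetyl group. In the phenoxy member, C6 bears an oxygen directly, and that oxygen carries a phenyl ring. C6 itself holds no bond to S9; it is next to C7, whose bond to S9 breaks.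

Both members' barriers are counted from the reactant at its lowest located minimum; the geometries come from the gas phase for both media; every barrier below is an electronic energy at B3LYP-D3(BJ)/def2-SVP; which barrier is the lower is said only for gaps over 1.0 kcal/mol.

In the gas phase one finds a barrier of 16.2 kcal/mol for the acetoxymethyl member and of 17.1 kcal/mol for the phenoxy member; the gap, 0.9 kcal/mol, is too close to call.

In a conductor-like polarizable continuum model of acetonitrile the barrier is 18.6 kcal/mol for the acetoxymethyl member and 16.9 kcal/mol for the phenoxy member: the phenoxy member has the lower barrier, by 1.7 kcal/mol.

The acetoxymethyl member's barrier moves by +2.4 kcal/mol from the gas phase to the conductor-like model of acetonitrile, the phenoxy member's by -0.2 kcal/mol; the gap, the phenoxy member's barrier less the acetoxymethyl member's, goes from +0.9 kcal/mol to -1.7 kcal/mol: a move of 2.6 kcal/mol.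

Taking the counted pairs of the class together, 397 pairs of 293 reactions, a single barrier moves by a median of 0.9 kcal/mol, the gap of a pair by a median of 0.7 kcal/mol, signs left aside; eight of ten gaps stay within 1.5 kcal/mol; where the gap is called in the gas phase, in 225 pairs, the order holds in the conductor-like model of acetonitrile in 173, turns in 1 and is too close to call in 51; the count takes in this pair too.

If a further pair of this class is in question, what the gap is in the gas phase serves as the estimate in the conductor-like model of acetonitrile, and eight of ten stay within 1.5 kcal/mol of that; against a gap's 0.7 kcal/mol, a barrier's own median move is 0.9 kcal/mol: more, but not twice as much; the 1.5 kcal/mol comes from the spread of the gaps' moves and says nothing of the error of the continuum model.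

This pair's gap moves by 2.6 kcal/mol, beyond the allowance of 1.5 kcal/mol; in the gas phase the two are too close to call; in the conductor-like model of acetonitrile the phenoxy member has the lower barrier.

How often such an estimate holds was counted on some computed cases of the class; for further cases it may hold less often.

Outside that comparison, on the same geometries, the more reliable ωB97M-V/def2-TZVP gives gas-phase barriers of 30.7 kcal/mol for the acetoxymethyl member and 30.5 kcal/mol for the phenoxy member.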